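Which bonds have to be made and which broken in `CC[C:6](COC/[CH:1]=[CH:4]/[CH:9]=[CH2:2])=[CH2:8]>>CC[C@:6]12COC[C@@H:1]1[CH:4]=[CH:9][CH2:2][CH2:8]2`? C2-C8 and C1-C6 are the two that form. As drawn, no bond is lost outright: C4-C1, C2-C9 and C8-C6 each drop to a single bond, and C9-C4 rises to a double bond.

What links the reacting ends? The open chain joins C1 through a methylene, an oxygen and a second methylene to C6, and C6 also bears the ethyl group. In the product the atoms C1, C4, C9, C2, C8 and C6 make up a six-membered ring, and C1 and C6 also belong to a five-membered ring that holds the oxygen.

The step drawn here, read from left to right, is an intramolecular Diels-Alder reaction.

Which geometries do the numbers stand on? The saddle point and the minima on both sides were optimised at B3LYP-D3(BJ)/def2-SVP, and every other level named below is a single point on those geometries. At the saddle point the ring fusion is trans. Three things remain open. How high is the barrier at the level of the geometry? What do the other levels give for the same saddle point? By how much does each differ from the geometry's own level?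

The convention has to be clear before any number: energies are given in electronic energy at B3LYP-D3(BJ)/def2-SVP in the gas phase and a barrier is counted from the reactant at its lowest located minimum, unless something else is named.

Starting from the geometry's own level, the step faces a barrier that comes to 23.4 kcal/mol in electronic energy above the reactant at its lowest located minimum at B3LYP-D3(BJ)/def2-SVP in the gas phase. What does the same functional give with another basis set? That single point yields a barrier that comes to 22.6 kcal/mol in electronic energy above the reactant at its lowest located minimum at B3LYP-D3(BJ)/6-31G(d)//B3LYP-D3(BJ)/def2-SVP in the gas phase. And with another functional and another basis set? The single point there brings a barrier that comes to 25.9 kcal/mol in electronic energy above the reactant at its lowest located minimum at M06-2X/6-311+G(d,p)//B3LYP-D3(BJ)/def2-SVP in the gas phase. One level remains, and it gives a barrier that comes to 22.3 kcal/mol in electronic energy above the reactant at its lowest located minimum at PBE0-D3(BJ)/def2-TZVP//B3LYP-D3(BJ)/def2-SVP in the gas phase.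

What of the far end of the path, the product set against the reactant? The geometry's own level returns a -27.9 kcal/mol reaction energy in electronic energy between the reactant and the product, each at its lowest located minimum at B3LYP-D3(BJ)/def2-SVP in the gas phase. The levels in the same order then bring a -28.4 kcal/mol reaction energy in electronic energy between the reactant and the product, each at its lowest located minimum at B3LYP-D3(BJ)/6-31G(d)//B3LYP-D3(BJ)/def2-SVP in the gas phase. Next stands a -30.8 kcal/mol reaction energy in electronic energy between the reactant and the product, each at its lowest located minimum at M06-2X/6-311+G(d,p)//B3LYP-D3(BJ)/def2-SVP in the gas phase. The remaining level gives a -34.5 kcal/mol reaction energy in electronic energy between the reactant and the product, each at its lowest located minimum at PBE0-D3(BJ)/def2-TZVP//B3LYP-D3(BJ)/def2-SVP in the gas phase.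

How far does each single point sit from the geometry's own barrier? Taking the levels in the same order once more, from B3LYP-D3(BJ)/def2-SVP to B3LYP-D3(BJ)/6-31G(d)//B3LYP-D3(BJ)/def2-SVP the barrier, counted from the reactant at its lowest located minimum, moves by 0.8 kcal/mol: the two values count as about the same; both barriers are in electronic energy in the gas phase. Next, from B3LYP-D3(BJ)/def2-SVP to M06-2X/6-311+G(d,p)//B3LYP-D3(BJ)/def2-SVP the barrier, counted from the reactant at its lowest located minimum, rises by 2.5 kcal/mol; both barriers are in electronic energy in the gas phase. Finally, from B3LYP-D3(BJ)/def2-SVP to PBE0-D3(BJ)/def2-TZVP//B3LYP-D3(BJ)/def2-SVP the barrier, counted from the reactant at its lowest located minimum, falls by 1.1 kcal/mol; both barriers are in electronic energy in the gas phase.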